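We begin with the ring in which the bonds change, and we write the step on the board: `FC(F)(F)/[CH:1]=[CH:4]/[CH:8]=[CH2:6].Clc1ccccc1[CH:3]=[O:7]>>FC(F)(F)[C@@H:1]1[CH:4]=[CH:8][CH2:6][C@@H:3](c2ccccc2Cl)[O:7]1`. The step drawn here, read from left to right, is a hetero-Diels-Alder reaction of a diene with a heterodienophile. Let us walk round the ring of six reacting atoms at the saddle point: C1, C4, C8, C6, C3 and O7. The shape at the saddle point is exo. C1 carries the trifluoromethyl group, and C3 carries the chlorophenyl group. Reading the two sides of the arrow, we see that C6-C3 forms and C1-O7 forms. C3-O7 drops to a single bond. In the old diene chain, C4-C1 drops to a single bond, C6-C8 drops to a single bond, and C8-C4 rises to a double bond.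

Now for the energy of all this. The saddle point and the minima on both sides were optimised at B3LYP-D3(BJ)/def2-SVP in gas phase, and every other level on our board is a single point on those structures. How high is the barrier, and how far does the number differ from one level to another? We fix our convention before we write anything down: energies are given in electronic energy at B3LYP-D3(BJ)/def2-SVP in the gas phase and a barrier is counted from the separated molecules, unless something else is named.

The calculation finds a barrier of 20.4 kcal/mol in electronic energy above the separated molecules at B3LYP-D3(BJ)/def2-SVP in the gas phase. For the whole step, we write down a reaction energy that comes to -25.4 kcal/mol in electronic energy between the separate, relaxed molecules of the two sides at B3LYP-D3(BJ)/def2-SVP in the gas phase.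

What do we get when only the basis set changes? The next line on the board carries a barrier of 19.9 kcal/mol in electronic energy above the separated molecules at B3LYP-D3(BJ)/6-31G(d)//B3LYP-D3(BJ)/def2-SVP in the gas phase. Beside it, for the whole step, stands a reaction energy that comes to -24.6 kcal/mol in electronic energy between the separate, relaxed molecules of the two sides at B3LYP-D3(BJ)/6-31G(d)//B3LYP-D3(BJ)/def2-SVP in the gas phase. In electronic energy in the gas phase, the change from B3LYP-D3(BJ)/def2-SVP to B3LYP-D3(BJ)/6-31G(d)//B3LYP-D3(BJ)/def2-SVP moves the barrier, counted from the separated molecules, by 0.5 kcal/mol: the two values count as about the same.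

What do we get from a different functional on that same basis set? Here the computed line has a barrier of 21.9 kcal/mol in electronic energy above the separated molecules at M06-2X/6-31G(d)//B3LYP-D3(BJ)/def2-SVP in the gas phase. For the whole step, we note a reaction energy that comes to -32.2 kcal/mol in electronic energy between the separate, relaxed molecules of the two sides at M06-2X/6-31G(d)//B3LYP-D3(BJ)/def2-SVP in the gas phase. In electronic energy in the gas phase, the change from B3LYP-D3(BJ)/def2-SVP to M06-2X/6-31G(d)//B3LYP-D3(BJ)/def2-SVP raises the barrier, counted from the separated molecules, by 1.5 kcal/mol.

We now take a third functional and return to the basis set of the optimisation. This line has a barrier of 24.3 kcal/mol in electronic energy above the separated molecules at ωB97X-D/def2-SVP//B3LYP-D3(BJ)/def2-SVP in the gas phase. For the whole step, it carries a reaction energy that comes to -31.5 kcal/mol in electronic energy between the separate, relaxed molecules of the two sides at ωB97X-D/def2-SVP//B3LYP-D3(BJ)/def2-SVP in the gas phase. In electronic energy in the gas phase, the change from B3LYP-D3(BJ)/def2-SVP to ωB97X-D/def2-SVP//B3LYP-D3(BJ)/def2-SVP raises the barrier, counted from the separated molecules, by 3.9 kcal/mol.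

One line remains, with that third functional kept and the basis set changed once more. Here we write a barrier of 28.8 kcal/mol in electronic energy above the separated molecules at ωB97X-D/def2-TZVP//B3LYP-D3(BJ)/def2-SVP in the gas phase. For the whole step, we add a reaction energy that comes to -24.2 kcal/mol in electronic energy between the separate, relaxed molecules of the two sides at ωB97X-D/def2-TZVP//B3LYP-D3(BJ)/def2-SVP in the gas phase. In electronic energy in the gas phase, the change from B3LYP-D3(BJ)/def2-SVP to ωB97X-D/def2-TZVP//B3LYP-D3(BJ)/def2-SVP raises the barrier, counted from the separated molecules, by 8.4 kcal/mol.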